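Let me start from the drawing. The step as drawn: `FC(F)[CH2:8][OH:9].COC(OC)[C:5](C)=[O:3]>>FC(F)[CH:8]=[O:9].COC(OC)[C@H:5](C)[OH:3]`.

On the left, C8 carries O9 and H8, and it sits next to a difluoromethyl group. O9 carries H9. In the partner, C5 carries the carbonyl oxygen O3, a methyl group and a dimethoxymethyl group. On the right, the former H8 stands on C5 and the former H9 stands on O3. So two bonds form, H8-C5 and H9-O3, and two break, H8-C8 and O9-H9. C8-O9 rises to a double bond. C5-O3 drops to a single bond.

As drawn, from left to right, this step is an uncatalysed transfer of two hydrogens from an alcohol to a carbonyl group.

I stay with one saddle point. It was optimised, with the minima on both sides, at B3LYP-D3(BJ)/def2-SVP. How high is the barrier at that level? How far does it differ from level to level? How far does the reaction energy differ?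

I need a convention for the energies: unless the sentence names something else, read every energy as electronic energy at B3LYP-D3(BJ)/def2-SVP in the gas phase and every barrier as measured from the separated molecules.

Two other levels stand beside the geometry's own, both single points on those structures. One shares its basis set with it. The other shares its functional and carries a different basis set. I take them in that order.

I start with the level that shares the basis set: in electronic energy in the gas phase, the change from B3LYP-D3(BJ)/def2-SVP to B3LYP/def2-SVP//B3LYP-D3(BJ)/def2-SVP raises the barrier, counted from the separated molecules, by 5.9 kcal/mol. Now the level with the different basis set: in electronic energy in the gas phase, the change from B3LYP-D3(BJ)/def2-SVP to B3LYP-D3(BJ)/def2-TZVP//B3LYP-D3(BJ)/def2-SVP raises the barrier, counted from the separated molecules, by 7.3 kcal/mol.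

With the shifts settled, I want the heights themselves. How high is the saddle point at each level? One set of structures, the saddle point and the minima on both sides as optimised at B3LYP-D3(BJ)/def2-SVP, gives a barrier in electronic energy above the separated molecules in the gas phase of 21.1 kcal/mol at B3LYP-D3(BJ)/def2-SVP, 27.0 kcal/mol at B3LYP/def2-SVP and 28.4 kcal/mol at B3LYP-D3(BJ)/def2-TZVP.

I turn to the two sides of the step. What energy separates them at each level? I keep the same order. The geometry's own level comes with an 8.3 kcal/mol reaction energy at B3LYP-D3(BJ)/def2-SVP in the gas phase, in electronic energy, between the separate, relaxed molecules of the two sides. Next in line stands an 8.9 kcal/mol reaction energy at B3LYP/def2-SVP//B3LYP-D3(BJ)/def2-SVP in the gas phase, in electronic energy, between the separate, relaxed molecules of the two sides. The third entry is an 8.6 kcal/mol reaction energy at B3LYP-D3(BJ)/def2-TZVP//B3LYP-D3(BJ)/def2-SVP in the gas phase, in electronic energy, between the separate, relaxed molecules of the two sides.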